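The bonds to be made can be named from the labels of `Br[C:1]#[N+:9][O-:2].COB(OC)/[CH:5]=[CH:4]/C>>COB(OC)[C@H:5]1[O:2][N:9]=[C:1](Br)[C@@H:4]1C`: C1-C4 and O2-C5 form. C1-N9 drops to a double bond, and C4-C5 drops to a single bond. The product carries a ring of five atoms, C1, C4, C5, O2 and N9, with the bromine on C1, the dimethoxyboryl group on C5 and the methyl group on C4.

The step drawn here, read from left to right, is a 1,3-dipolar cycloaddition of a nitrile oxide to an alkene.

A sceptic accepts no single figure for the barrier of this step until two things are known. Which kind of energy is meant? And counted from where? Unless something else is named, barriers are counted from the separated molecules and given in electronic energy, in the gas phase, at ωB97M-V/def2-TZVP//B3LYP-D3(BJ)/def2-SVP. Start with the plainest case: the calculation finds a barrier of 7.4 kcal/mol above the separated molecules, in electronic energy at ωB97M-V/def2-TZVP//B3LYP-D3(BJ)/def2-SVP in the gas phase.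

Does that figure stay put once the vibrations enter? With the zero-point term counted, the saddle point has a barrier of 8.1 kcal/mol above the separated molecules, in electronic energy with zero-point energy at ωB97M-V/def2-TZVP//B3LYP-D3(BJ)/def2-SVP in the gas phase. Enthalpy is the next kind to check, and it shows a barrier of 7.3 kcal/mol above the separated molecules, in enthalpy at ωB97M-V/def2-TZVP//B3LYP-D3(BJ)/def2-SVP in the gas phase. What about free energy? The harmonic treatment yields a barrier of 20.7 kcal/mol above the separated molecules, in free energy (harmonic, 1 atm) at ωB97M-V/def2-TZVP//B3LYP-D3(BJ)/def2-SVP in the gas phase. Does the handling of the low modes matter? Treating them after Grimme yields a barrier of 20.8 kcal/mol above the separated molecules, in free energy (low modes after Grimme, 1 atm) at ωB97M-V/def2-TZVP//B3LYP-D3(BJ)/def2-SVP in the gas phase.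

One more thing has to be pinned down for a free energy. The standard state is the reference concentration at which the free energy of each dissolved species is quoted. On the molar standard state, the harmonic treatment has a barrier of 18.8 kcal/mol above the separated molecules, in free energy (harmonic, 1 M) at ωB97M-V/def2-TZVP//B3LYP-D3(BJ)/def2-SVP in the gas phase. The low-mode treatment on that same state has a barrier of 18.9 kcal/mol above the separated molecules, in free energy (low modes after Grimme, 1 M) at ωB97M-V/def2-TZVP//B3LYP-D3(BJ)/def2-SVP in the gas phase.

All of these start from molecules kept apart. What if the count starts where the two partners have already met? That count yields a barrier of 13.0 kcal/mol above the complex of the two partners, in electronic energy at ωB97M-V/def2-TZVP//B3LYP-D3(BJ)/def2-SVP in the gas phase. For the molar free energy, the same zero carries a barrier of 16.5 kcal/mol above the complex of the two partners, in free energy (harmonic, 1 M) at ωB97M-V/def2-TZVP//B3LYP-D3(BJ)/def2-SVP in the gas phase. How far apart do the two zeros lie? Counted from the complex of the two partners the barrier in electronic energy at B3LYP-D3(BJ)/def2-SVP in the gas phase is 7.7 kcal/mol higher than counted from the separated molecules. One caution: in a basis of this size each partner borrows the other's basis functions once the two are close, which lowers the complex and the transition state by a few kcal/mol against the separated molecules (basis-set superposition).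

Where does the step lead? The path has a reaction energy of -49.4 kcal/mol between the minima at the two ends of the path, in electronic energy at ωB97M-V/def2-TZVP//B3LYP-D3(BJ)/def2-SVP in the gas phase. The geometry level finds a reaction energy of -40.8 kcal/mol between the minima at the two ends of the path, in electronic energy at B3LYP-D3(BJ)/def2-SVP in the gas phase.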